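`CN(C)C(=O)C[CH2:6][N+:2]#[C-:9]`

The forecaster thought that C6 would pass from N2 to C9 inside a single unit. That first thought can be tested against the drawing. In `[C-:9]#[N+:2][CH2:6]CC(=O)N(C)C` the methylene carbon C6 is bonded to N2, which carries the formal positive charge. N2 is triply bonded to the terminal atom C9, which carries the formal negative charge. C6 also bears a second methylene, and behind that stands the dimethylamide group. In `CN(C)C(=O)C[CH2:6][C:9]#[N:2]` C6 is bonded to C9, and N2 has become the terminal atom of the triple bond. So C6-N2 breaks and C6-C9 forms.

As drawn, from left to right, this step is a rearrangement of an isocyanide to a nitrile.

What can someone with only these structures say about the cost and the shape of this change? The forecaster pictured C6 bridging N2 and C9 in one concerted motion. It reasoned that the barrier would have to pay for partial bonds to both atoms and for a bent isocyanide fragment. The forecaster argued that a primary carbon such as C6 would bring no great acceleration. The forecaster judged that the dimethylamide group would have only a weak effect from its place along the chain. The forecaster expected C6-N2 to be stretched at the top yet unbroken. The forecaster expected C6-C9 to be partly formed and still long. The forecaster concluded that both bonds would be partial and roughly symmetric, and that the transition state would be central.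

Each of these claims can be put to the test, one at a time. Is there a single climb to ask about at all? The path has a single stage. Any height needs its terms stated. For what comes next, energies are given in electronic energy with zero-point energy at M06-2X/def2-TZVP//B3LYP-D3(BJ)/def2-SVP in the gas phase, unless something else is named, and a barrier is counted from the reactant at its lowest located minimum. How high, then, is the top? The calculation gives a 37.4 kcal/mol barrier in electronic energy with zero-point energy above the reactant at its lowest located minimum at M06-2X/def2-TZVP//B3LYP-D3(BJ)/def2-SVP in the gas phase. The blind forecast of 38.0 kcal/mol for the barrier in electronic energy with zero-point energy above the reactant at its lowest located minimum at M06-2X/def2-TZVP//B3LYP-D3(BJ)/def2-SVP in the gas phase came out 0.6 kcal/mol too high, which counts as a hit. And what lies beyond the top? The step ends with a reaction energy in electronic energy with zero-point energy between the separate, relaxed molecules of the two sides at M06-2X/def2-TZVP//B3LYP-D3(BJ)/def2-SVP in the gas phase that comes to -20.2 kcal/mol.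

The geometry comes next. How much stretch has the bond to nitrogen taken on at the top? The calculation has a C6-N2 distance of 1.42 Å at the reactant end of the path, then a C6-N2 distance of 1.86 Å at the transition state. The forecast of 1.85 Å for C6-N2 came out 0.01 Å too short, which counts as a hit. And the new bond, how close has it come? Two values frame it: a C6-C9 distance of 1.46 Å at the product end of the path and a C6-C9 distance of 1.80 Å at the transition state. The forecast of 1.95 Å for C6-C9 came out 0.15 Å too long, which counts as a hit.

Distances alone leave open how much bonding is present at that point, so a measure of bonding is needed. For that purpose and for the charges, the bond orders are of Wiberg's kind, in the IAO basis and the charges are IAO charges, at B3LYP-D3(BJ)/def2-SVP. Does charge move on the way to the top? The calculation places N2 with a charge of -0.12 e at the reactant end of the path beside N2 with a charge of -0.21 e at the transition state. For the carbon that travels there is C6 with a charge of -0.13 e at the reactant end of the path and C6 with a charge of -0.11 e at the transition state. For the terminal carbon there is C9 with a charge of -0.11 e at the reactant end of the path and C9 with a charge of -0.09 e at the transition state.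

What of the bonds themselves? The computed structure has C6-C9 with a bond order of 0.55 and C6-N2 with a bond order of 0.45. How much of each bond's whole change does that amount to? C6-C9 stands at 50% of its change in bond order, and C6-N2 stands at 57% of its change in bond order. On average the two forming and breaking bonds stand at 54% of their change in bond order. On the look of the saddle region, the blind forecast that the transition state would be central holds: this is a central transition state.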